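Question: for the addition of one imine across another through a ring of four reacting atoms, how high is the barrier, how long are the two forming bonds at the saddle point, and where along the change does the saddle point lie?

The forecaster could see the drawn structures, the list of bonds that change, the method and the medium. It could see no energy, no optimised geometry, no bond order and no charge. What anyone can read off the drawing is this: partner A is `[H]/N=[CH:7]/C`, which bears H7 and C7, and partner B is `C[C:8](C)=[NH:9]`, which bears C8 and N9. C7 carries one methyl group, one hydrogen and a doubly bonded nitrogen atom. C8 carries two methyl groups and is doubly bonded to N9. In the product the former H7 stands on C8, and N9 is joined to C7. The C7-H7 bond breaks, the C8-H7 bond forms, the N9-C7 bond forms, and C8-N9 drops to a single bond. The whole reaction reads `[H]/N=[CH:7]/C.C[C:8](C)=[NH:9]>>[H]/N=[C:7](/C)[NH:9][CH:8](C)C`.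

The forecaster reasoned that a transfer across so small a ring should be costly. It argued that the hydrogen would have to bridge two carbon atoms at a sharp angle while the lone pair on N9 attacks C7, so that the orbitals could not align well. It thought that the charge separation building up would be only partly buffered by the methyl groups. The forecaster judged the reaction to be about thermoneutral, and it concluded that no driving force would ease the climb. For the geometry, the forecaster pictured the hydrogen close to midway between the two carbon atoms. The bond from N9 to C7 was expected to form in a looser way and to be still long at the saddle point. The forecaster inferred that a hydrogen in mid-transfer and a nitrogen bond in its beginnings would place the transition state in the middle of the change.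

Now the calculation, beginning with the geometry of the saddle point. The hydrogen is found with C8-H7 measuring 1.51 Å at the transition state, against C8-H7 measuring 1.10 Å at the product end of the path. On this distance, the blind forecast of 1.35 Å for C8-H7 at the transition state was 0.16 Å too short. The bond that H7 leaves shows C7-H7 measuring 1.11 Å at the reactant end of the path and C7-H7 measuring 1.30 Å at the transition state. The contact of the nitrogen atom comes next: the optimised structure has N9-C7 measuring 1.84 Å, and the path ends with N9-C7 measuring 1.39 Å at the product end of the path. The blind forecast of 1.90 Å for N9-C7 at the transition state was 0.06 Å too long, which counts as a hit.

The question of the barrier needs a convention: unless something else is named, an energy here is an electronic energy at ωB97M-V/def2-TZVP on geometries from B3LYP-D3(BJ)/def2-SVP in the gas phase, and a barrier is counted from the separated molecules. It helps to take the climb apart into what each molecule pays for its change of shape and what the two do to each other. In that analysis, the 29.7 kcal/mol of electronic energy to distort partner A, the 14.6 kcal/mol of electronic energy to distort partner B and the electronic interaction energy of 24.3 kcal/mol between them add up to the barrier of 68.6 kcal/mol in electronic energy above the separated molecules at B3LYP-D3(BJ)/def2-SVP in the gas phase. Between the two molecules, the electronic distortion energy of partner B at B3LYP-D3(BJ)/def2-SVP in the gas phase, 14.6 kcal/mol, is smaller than that of partner A, 29.7 kcal/mol. The orbital energies of the separate molecules belong to the same question, and there the gap from the HOMO of partner A to the LUMO of partner B at B3LYP-D3(BJ)/def2-SVP, 7.3 eV, is larger than the gap from the HOMO of partner B to the LUMO of partner A at B3LYP-D3(BJ)/def2-SVP, 6.9 eV. Two further methods were applied to the same geometries. One of them yields a 71.8 kcal/mol barrier in electronic energy above the separated molecules at M06-2X/def2-TZVP//B3LYP-D3(BJ)/def2-SVP in the gas phase. The other, which is the reference for this answer, yields a 72.8 kcal/mol barrier in electronic energy above the separated molecules at ωB97M-V/def2-TZVP//B3LYP-D3(BJ)/def2-SVP in the gas phase. As to this height, the blind forecast of 45.0 kcal/mol for the barrier in electronic energy above the separated molecules at ωB97M-V/def2-TZVP//B3LYP-D3(BJ)/def2-SVP in the gas phase was 27.8 kcal/mol too low.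

There remains the place of the saddle point along the change of the bonds. A word on definitions: the charges are IAO charges and the bond orders are of Wiberg's kind, in the IAO basis, at B3LYP-D3(BJ)/def2-SVP. The two forming bonds appear as C8-H7 with a bond order of 0.31 at the transition state and N9-C7 with a bond order of 0.49. The breaking bond appears as C7-H7 with a bond order of 0.51, and the former double bond as C8-N9 with a bond order of 1.19. Counted as a share of each bond's whole change, C8-H7 has covered 33% of the way to its product bond order, N9-C7 has covered 42% of the way to its product bond order, and C7-H7 has covered 45% of the way to its product bond order. For the pair at C7, at the transition state, C7-H7 and N9-C7 are about equally far along. Over all three, the three forming and breaking bonds have made 40% of their change in bond order on average at the transition state, and the same analysis returns a synchronicity of 0.91 at the transition state. Followed from end to end, along the path the bonds change in one stage. Regarding the position of the saddle point, the blind forecast that the transition state would be central holds: the transition state is central.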